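The bonds to be made and broken are read from the drawing: `COc1ccccc1[C:5]1=[C:1](Cl)[CH2:4][O:3][C:2](=O)[CH2:6]1>>COc1ccccc1[C:5]([C:1](Cl)=[CH2:4])=[CH2:6].O=[C:2]=[O:3]`. As drawn, from left to right, this step is a retro-hetero-Diels-Alder loss of carbon dioxide from a 3,6-dihydro-2-pyranone to a diene.

Two bonds break, C6-C2 and C4-O3, and each of them belongs to the ring of the reactant. That reactant, `COc1ccccc1[C:5]1=[C:1](Cl)[CH2:4][O:3][C:2](=O)[CH2:6]1`, is a cyclic ester with six ring atoms, five carbons and one oxygen, and it holds one carbon-carbon double bond in the ring. C6-C2 joins a methylene carbon to the carbonyl carbon C2, and C4-O3 joins a second methylene carbon to the ring oxygen O3. The ring therefore opens at two places, and C2 departs with O3 and the carbonyl oxygen as carbon dioxide, `O=[C:2]=[O:3]`. In that molecule O3-C2 rises to a double bond, and C2 carries two double bonds to oxygen. The other product, `[CH2:4]=[C:1](Cl)[C:5](=[CH2:6])c1ccccc1OC`, is an open-chain diene whose four chain carbons run C4, C1, C5, C6. C1-C4 rises to a double bond, C6-C5 rises to a double bond, and C5-C1, the double bond of the ring, drops to a single bond. Each new double bond joins atoms that are already bonded in the reactant, so no new connection appears between atoms that were apart. C1 carries a chlorine atom. C5 carries a phenyl ring with a methoxy group ortho to the bond to C5. C4 and C6 each carry two hydrogens and are the methylene ends of the diene. One molecule stands on the left of the arrow, and two stand on the right.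

Throughout this class one molecule becomes two; the geometries, the harmonic frequencies and the energies all come from one level, B3LYP-D3(BJ)/def2-SVP in the gas phase; a reaction energy here is the product side's energy less the reactant side's, taken between the separate, relaxed molecules of the two sides; 298.15 K, every species an ideal gas at 1 atm. This step's reaction energy: 4.4 kcal/mol in electronic energy, -10.4 kcal/mol in free energy; the correction is -14.8 kcal/mol. One molecule ends as two, so vibration has turned into free motion: the entropy term alone comes to -12.0 kcal/mol; the rest of the correction, -2.8 kcal/mol, is zero-point energy and thermal enthalpy. Over all 8,144 computed steps in which one molecule becomes two, whatever their class, none larger than 24 non-hydrogen atoms, the median correction is -15.1 kcal/mol, four in five from -17.1 kcal/mol to -13.3 kcal/mol; a step of an unknown class can go by this: take 15.1 kcal/mol off its electronic reaction energy, give or take 2.0 kcal/mol. That margin comes from the steps counted, most of which lose a small molecule, and does not hold for every class: many steps that split a molecule take off about 18 kcal/mol. The 492 steps counted for this class have their median correction at -14.5 kcal/mol, and four in five of the corrections lie between -15.2 kcal/mol and -13.7 kcal/mol; this step's own correction lies inside that range. To estimate the reaction energy in free energy of a further step of this class, take 14.5 kcal/mol off its electronic reaction energy and allow 0.8 kcal/mol, as far as that range reaches from the median; the two margins come from how far the corrections scatter; the error of the level itself is in neither. The coarser rule, worked on this step, gives -10.7 kcal/mol where the calculation has -10.4 kcal/mol: 0.3 kcal/mol apart, inside the coarser rule's margin of 2.0 kcal/mol. Worked with the class's median, 4.4 kcal/mol less 14.5 kcal/mol comes to -10.1 kcal/mol, 0.3 kcal/mol from the computed -10.4 kcal/mol, inside the class's margin of 0.8 kcal/mol; the two estimates are equally close.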